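Take the reactant `C=CN(O)C=O` as drawn, with labels `O=[CH:8][N:3](O)[CH:5]=[CH2:9]`. The nitrogen N3 carries three groups: a hydroxyl group, a formyl group whose carbon is C8, and a vinyl group attached through C5. The formyl carbon C8 bears the hydrogen H8 and a carbonyl oxygen. The vinyl group runs from C5 to the terminal carbon C9, and H9 is one of the hydrogens on C9. Count round from H8 through C8, N3, C5 and C9 to H9 and you have six atoms, and these form the ring of the transition state.

The products are three: `[CH:9]#[CH:5]`, `[H][H]` and `O=[C:8]=[N:3]O`. To get them, C8-H8 breaks, C9-H9 breaks and N3-C5 breaks, while H8-H9 forms. In the drawings N3-C8 rises to a double bond, and the vinyl double bond is drawn as a triple bond in the small hydrocarbon product.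

What would one make of this from the drawings alone? The forecaster reasoned that three strong single bonds are cut while only one new single bond and two pi bonds are made. It reasoned that the hydroxyl group on nitrogen and the cumulated product fragment should help somewhat, but that this could not pay for breaking a vinylic bond to hydrogen. The forecaster therefore expected a barrier well above those of ordinary pericyclic steps. On the two hydrogens, the forecaster pictured H8 leaving in a hydride-like way and H9 as the protic partner. The forecaster judged the formyl bond to hydrogen to be the weaker of the two, and it reasoned that its carbon should profit from the cumulene that forms. It expected C8-H8 to be stretched further at the saddle point, and expected C9-H9 to be stretched less.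

Now the picture at the saddle point. The calculation gives lengths of 0.94 Å for H8-H9 and 1.36 Å for C8-H8 and 2.49 Å for N3-C5 and 1.43 Å for C9-H9 at the transition state. For the formyl hydrogen, the forecast of 1.50 Å for C8-H8 came out 0.14 Å too long, which counts as a hit. For the vinyl hydrogen, the forecast of 1.35 Å for C9-H9 came out 0.08 Å too short, which counts as a hit. The expected order of the two lengths did not hold, though: C9-H9 is longer than C8-H8.

Distances alone do not say how far each bond has changed, and bond orders help here: charges are IAO charges and bond orders are Wiberg bond orders in the IAO basis, at B3LYP-D3(BJ)/def2-SVP on the data set's geometries. The calculation gives a C8-H8 bond order of 0.43 at the transition state and a C9-H9 bond order of 0.35. As shares of change, C8-H8 stands at 52% of its change in bond order, and C9-H9 stands at 63% of its change in bond order. Setting these two bonds side by side, the blind forecast that C8-H8 would be further along than C9-H9 at the transition state has the numbers leaning against it: they put C9-H9 ahead, though not by enough on every measure for a firm call.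

What about the bond from nitrogen to the vinyl group? The calculation finds that the bond order of N3-C5 at the transition state, 0.14, is smaller than that of C8-H8, 0.43. On its share of change, N3-C5 stands at 87% of its change in bond order at the transition state, and N3-C5 is further along than C9-H9 at the transition state. The new bond between the hydrogens shows an H8-H9 bond order of 0.42 at the transition state, and at the transition state, H8-H9 is less advanced than C9-H9. Over the whole ring, the four forming and breaking bonds have made 61% of their change in bond order on average at the transition state, and by the calculation this is a late transition state.

Were the two hydrogens polarised as pictured? The calculation gives H8 with a charge of 0.02 e at the transition state and H9 with a charge of 0.17 e.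

Only now the energies, with the convention said once: what follows is electronic energy at B3LYP-D3/TZVP in the gas phase wherever nothing else is named, with each barrier counted from the reactant as the data set optimised it on its own. The energies are the RGD1 data set's own, at B3LYP-D3/TZVP; the set assigned the saddle point to this reaction with a trained classifier and reports no path followed from it at a DFT level; bond orders and charges are ours, at B3LYP-D3(BJ)/def2-SVP on the data set's geometries. For the climb the calculation gives a barrier of 117.8 kcal/mol in electronic energy at B3LYP-D3/TZVP in the gas phase (above the reactant as the data set optimised it on its own). On that number, the blind forecast of 72.0 kcal/mol for the barrier in electronic energy at B3LYP-D3/TZVP in the gas phase (above the reactant as the data set optimised it on its own) came out 45.8 kcal/mol too low. Setting the two sides next to each other, the calculation gives a reaction energy of 75.8 kcal/mol in electronic energy at B3LYP-D3/TZVP in the gas phase (between the molecules of the two sides, each as the data set optimised it on its own). For the way back, with the three products joining again, it gives a 42.0 kcal/mol reverse barrier in electronic energy at B3LYP-D3/TZVP in the gas phase (above the separate products, each as the data set optimised it on its own).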